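`N#Cc1ccc([C:9]2([C:5](=O)[N:2]=[N+:4]=[N-:7])CC2)cc1`

Three bonds to sort out, C9-N2, C9-C5 and N2-N4, in this reaction: `N#Cc1ccc([C:9]2([C:5](=O)[N:2]=[N+:4]=[N-:7])CC2)cc1>>N#Cc1ccc([C:9]2([N:2]=[C:5]=O)CC2)cc1.[N:4]#[N:7]`.

The step drawn here, read from left to right, is a Curtius rearrangement.

Notes to self, left side: one molecule, the acyl azide `N#Cc1ccc([C:9]2([C:5](=O)[N:2]=[N+:4]=[N-:7])CC2)cc1`. C9 is a member of a three-membered carbocycle, and its two ring partners are methylene carbons. Its other two substituents are a benzene ring, which has a cyano group para to C9, and the carbonyl carbon C5. C5 has a double bond to oxygen and a single bond to N2. N2 bears no hydrogen and opens a chain of three nitrogens. It is joined by a double bond to N4, and N4 is joined by a double bond to the terminal N7. N4 carries a formal plus charge and N7 a formal minus charge.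

Right side: two molecules. One is the isocyanate `N#Cc1ccc(C2(N=C=O)CC2)cc1`, the other is dinitrogen, `[N:4]#[N:7]`, made up of N4 and N7.

Now the bond changes, atom by atom. C9-N2 is the new bond. C9-C5 breaks, and C5 has no carbon partner on the product side: its two neighbours are N2 and oxygen. N2-N4 breaks, which is the whole link between the organic product and dinitrogen. C5-N2 rises to a double bond, giving a nitrogen with C9 and C5 as its neighbours. N4-N7 is drawn double in the azide and triple in dinitrogen. Neither product carries a formal charge.

By reaction energy is meant the difference between the separate, relaxed molecules of the two sides; electronic energies in the gas phase are used throughout; both levels are run on one set of geometries, from B3LYP-D3(BJ)/def2-SVP.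

This step's reaction energy is -40.4 kcal/mol at B3LYP-D3(BJ)/def2-SVP and -45.5 kcal/mol at B3LYP-D3(BJ)/def2-TZVP: a shift of -5.1 kcal/mol.

In this class, with 224 steps counted, the same change of level shifts the reaction energy by -4.8 kcal/mol in the median, by -5.4 kcal/mol to -4.5 kcal/mol in eight of ten; this step, one of those counted, lies inside that span.

For a further step in this class, its reaction energy at B3LYP-D3(BJ)/def2-SVP less 4.8 kcal/mol stands for the one at B3LYP-D3(BJ)/def2-TZVP, allowing 0.6 kcal/mol (how far that span reaches from its median); it is the shift's spread that the margin measures: how near either level comes to the true value is another matter.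

On this step: -40.4 kcal/mol less 4.8 kcal/mol gives -45.2 kcal/mol, against -45.5 kcal/mol at B3LYP-D3(BJ)/def2-TZVP, a gap of 0.3 kcal/mol, inside the margin.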